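`C[N:2]=[N+:3]=[N-:8].COC(=O)C[C:1]#[C:9]C`

A methyl group sits on N2 of methyl azide, the end of the chain N2, N3, N8; N3 carries a formal plus charge, and N8, at the far end, carries a formal minus charge and no group. The other molecule is an alkyne with a methyl group on C9 and a methylene group on C1, and that methylene is bonded to the carbonyl carbon of a methyl ester. The reaction as drawn is `C[N:2]=[N+:3]=[N-:8].COC(=O)C[C:1]#[C:9]C>>COC(=O)C[c:1]1[n:2](C)[n:3][n:8][c:9]1C`. The step drawn here, read from left to right, is a 1,3-dipolar cycloaddition of an azide to an alkyne. The product side holds one neutral molecule with no formal charges, and it contains a ring of five atoms: three nitrogens in a row and two carbons. Two bonds form. N2-C1 is the new bond between the nitrogen with the methyl group and the alkyne carbon with the methylene group. N8-C9 is the new bond between the unsubstituted nitrogen end and the alkyne carbon with the methyl group. The triple bond of the alkyne is gone from the product side, and C1 and C9 are neighbours in the ring. One set of geometries, optimised at B3LYP-D3(BJ)/def2-SVP, serves both levels; electronic energies in the gas phase are used throughout; by reaction energy is meant the difference between the separate, relaxed molecules of the two sides. This step's reaction energy is -76.1 kcal/mol at B3LYP-D3(BJ)/def2-SVP and -67.7 kcal/mol at B3LYP-D3(BJ)/def2-TZVP; that is a shift of +8.4 kcal/mol. For this class (427 counted steps), shifts run from +7.1 kcal/mol to +9.3 kcal/mol in eight cases of ten, with a median of +8.2 kcal/mol; this step, one of those counted, lies inside that span. With a further step of this class in hand, add 8.2 kcal/mol to its reaction energy at B3LYP-D3(BJ)/def2-SVP to estimate the one at B3LYP-D3(BJ)/def2-TZVP; 1.1 kcal/mol is the margin, that span's farthest reach from its median; what the margin covers is the shift's spread among the counted steps, not the error of either level. For this step the rule yields -76.1 kcal/mol plus 8.2 kcal/mol, that is -67.9 kcal/mol; the value computed at B3LYP-D3(BJ)/def2-TZVP is -67.7 kcal/mol, a gap of 0.2 kcal/mol, inside the margin.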